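`C[C:6]1(C)[CH:2]=[CH:5][CH:4]=[C:7](C2CC2)[S:3]1>>C[C:6](C)=[CH:2]/[CH:5]=[CH:4]\[C:7](C1CC1)=[S:3]`

`CCO[C:7]1=[CH:4][CH:5]=[CH:2][C:6](C)(C)[S:3]1>>CCO[C:7](/[CH:4]=[CH:5]\[CH:2]=[C:6](C)C)=[S:3]`

Read from left to right, both reactions drawn here are of one class: each is a six-electron ring opening of a 2H-thiopyran, in which the bond from sulfur to the saturated ring carbon breaks, to an open-chain thiocarbonyl compound with a cis middle double bond.

Same in the cyclopropyl member and the ethoxy member: a six-membered ring of one sulfur and five carbons, and everything the reaction does to that ring. Going round it: S3, C6, C2, C5, C4, C7, and back to S3. C6 is the saturated ring carbon and carries two methyl groups, while C2-C5 and C4-C7 are the ring double bonds as drawn. S3-C6 breaks, and that is the one bond lost; no new bond forms between separate atoms. The double bonds then shift: C6-C2 rises to a double bond, C5-C4 rises to a double bond, S3-C7 rises to a double bond, C2-C5 drops to a single bond and C4-C7 drops to a single bond.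

The one change sits on C7: the cyclopropyl member has a cyclopropyl ring joined through one of its carbons, the ethoxy member an ethoxy group joined through its oxygen. C7 is bonded to S3 and C4, and both of those bonds change order. The group stands next to S3, one end of the breaking bond, and on neither end of S3-C6 itself. Each product is an open chain running C6, C2, C5, C4, C7, with the two methyl groups on C6 at one end and sulfur doubly bonded to C7 at the other, C7 keeping its cyclopropyl or ethoxy group.

The barriers are given at B3LYP-D3(BJ)/def2-SVP, in the gas phase, all of them; for either member a barrier is the height above the reactant at its lowest located minimum; two barriers that lie 1.0 kcal/mol or less apart count as too close to call; no structure is optimised anew for the other kind of energy: geometries and harmonic frequencies are those of B3LYP-D3(BJ)/def2-SVP; for the free energies every molecule counts as an ideal gas at 1 atm and 298.15 K.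

In electronic energy, the cyclopropyl member has a barrier of 22.3 kcal/mol and the ethoxy member one of 16.4 kcal/mol, a gap of 5.9 kcal/mol with the ethoxy member as the lower.

For the cyclopropyl member the barrier in free energy is 20.6 kcal/mol, for the ethoxy member it is 15.3 kcal/mol; the ethoxy member's is the lower by 5.3 kcal/mol.

The cyclopropyl member's barrier moves by -1.7 kcal/mol from electronic energy to free energy, the ethoxy member's by -1.1 kcal/mol; the ethoxy member's barrier less the cyclopropyl member's makes a gap of -5.9 kcal/mol before the change and of -5.3 kcal/mol after, a move of 0.6 kcal/mol.

Over 263 counted pairs, made of 242 reactions of this class, a gap moves by 0.2 kcal/mol in the median where a barrier moves by 1.6 kcal/mol (sizes alone), and by 0.7 kcal/mol or less in eight pairs of ten; among the 160 pairs with a called gap in electronic energy the order is the same in free energy for 150, the other way round for none and too close to call for 10; this pair is among those counted.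

Where a further pair of the class comes in, the estimate of the gap in free energy is the gap in electronic energy, to within 0.7 kcal/mol in eight cases of ten; a barrier by itself moves by 1.6 kcal/mol in the median, at least twice as far as a gap (0.2 kcal/mol); the 0.7 kcal/mol comes from the spread of the gaps' moves and says nothing of the error of the harmonic treatment.

For this pair the gap's move is 0.6 kcal/mol: within the 0.7 kcal/mol that covers eight cases of ten; the pair's order holds: the ethoxy member has the lower barrier in electronic energy and in free energy.

How often such an estimate holds was counted on some computed cases of the class; for further cases it may hold less often.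

On the same geometries the more reliable ωB97M-V/def2-TZVP gives electronic barriers of 30.5 kcal/mol for the cyclopropyl member and 25.4 kcal/mol for the ethoxy member.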